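The ring in which the bonds change can be read from the reaction as drawn: `CC[CH:7]=[N+:8]=[N-:1].CO[C:2]#[CH:6]>>CC[C@@H:7]1[N:8]=[N:1][CH:6]=[C:2]1OC`. At the saddle point the reacting atoms C7, N8, N1, C6 and C2 form a ring of five atoms.

Which atoms make up that ring? On the left, `CC[CH:7]=[N+:8]=[N-:1]` offers the chain C7, N8, N1. C7 carries the ethyl group and one hydrogen, N8 has the formal positive charge and N1 the formal negative charge. The partner `[CH:6]#[C:2]OC` offers C2, which carries the methoxy group, and C6, which carries a hydrogen.

Which bonds change? Two bonds form, C7-C2 and N1-C6. C7-N8 drops to a single bond, and C2-C6 is drawn triple on the left and double on the right. In the product the methoxy group stands on C2, next to C7.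

As drawn, from left to right, this step is a 1,3-dipolar cycloaddition of a diazo compound to an alkyne.

Where do the structures come from? The saddle point and the minima on both sides were optimised at B3LYP-D3(BJ)/def2-SVP, and each other level below is a single point on those structures. Two questions are open: how high is the barrier, and how widely do the figures differ from level to level?

The setting, unless another is named: electronic energy, B3LYP-D3(BJ)/def2-SVP, the gas phase, with a barrier measured from the separated molecules. For the pair on the left, the calculation has an 8.9 kcal/mol barrier at B3LYP-D3(BJ)/def2-SVP in the gas phase, in electronic energy, above the separated molecules. The step as a whole comes with a reaction energy of -66.6 kcal/mol at B3LYP-D3(BJ)/def2-SVP in the gas phase, in electronic energy, between the separate, relaxed molecules of the two sides.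

What comes of the level whose name stands closest to that one? On the same geometries the calculation yields a 14.6 kcal/mol barrier at B3LYP/def2-SVP//B3LYP-D3(BJ)/def2-SVP in the gas phase, in electronic energy, above the separated molecules. For the whole step it yields a reaction energy of -59.9 kcal/mol at B3LYP/def2-SVP//B3LYP-D3(BJ)/def2-SVP in the gas phase, in electronic energy, between the separate, relaxed molecules of the two sides. From B3LYP-D3(BJ)/def2-SVP to B3LYP/def2-SVP//B3LYP-D3(BJ)/def2-SVP the barrier, counted from the separated molecules, rises by 5.7 kcal/mol; both barriers are in electronic energy in the gas phase.

The next level has another name and another basis set. What does it give? The same structures now carry a 10.3 kcal/mol barrier at PBE0-D3(BJ)/def2-TZVP//B3LYP-D3(BJ)/def2-SVP in the gas phase, in electronic energy, above the separated molecules. The product side lies at a reaction energy of -71.4 kcal/mol at PBE0-D3(BJ)/def2-TZVP//B3LYP-D3(BJ)/def2-SVP in the gas phase, in electronic energy, between the separate, relaxed molecules of the two sides. From B3LYP-D3(BJ)/def2-SVP to PBE0-D3(BJ)/def2-TZVP//B3LYP-D3(BJ)/def2-SVP the barrier, counted from the separated molecules, rises by 1.4 kcal/mol; both barriers are in electronic energy in the gas phase.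

One level remains, with the basis set of the one before and a name of its own. On the same geometries it brings a 14.4 kcal/mol barrier at ωB97X-D/def2-TZVP//B3LYP-D3(BJ)/def2-SVP in the gas phase, in electronic energy, above the separated molecules. The full step stands at a reaction energy of -67.4 kcal/mol at ωB97X-D/def2-TZVP//B3LYP-D3(BJ)/def2-SVP in the gas phase, in electronic energy, between the separate, relaxed molecules of the two sides. From B3LYP-D3(BJ)/def2-SVP to ωB97X-D/def2-TZVP//B3LYP-D3(BJ)/def2-SVP the barrier, counted from the separated molecules, rises by 5.5 kcal/mol; both barriers are in electronic energy in the gas phase.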